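Let us start with what the two drawings give us, `C[C:3]1=[C:4](c2cccc(F)c2)[C@@H:7]2CC[C@H:2]1[C:8]2=[O:9]` and `C[C:3]1=[C:4](OC(F)(F)F)[C@H:7]2CC[C@@H:2]1[C:8]2=[O:9]`. In both, the carbonyl carbon C8 bridges C2 and C7. C3 carries a methyl group and shares its double bond with C4. The one change sits on C4: we have a 3-fluorophenyl group in one member and a trifluoromethoxy group in the other. Carbon monoxide leaves in this step, and we can mark the bonds on the board. C7-C8 and C2-C8 break, C7-C4 and C3-C2 each rise to a double bond, C8-O9 rises to a triple bond, and C4-C3 drops to a single bond. The varied group therefore stands on a reacting atom, and that atom is bonded to C7, which loses its bond to C8.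

What would one expect from these structures alone? The forecaster reasoned that the pi system of the alkene would spread over C2 and C7 at the transition state. An aryl group on C4 should conjugate with that developing system and should bring the energy of the transition state down. The trifluoromethoxy group would be a poor pi donor and would pull density out of that system. The forecaster concluded that the 3-fluorophenyl member would have the lower barrier, and it guessed a gap between the two.

Barriers are counted from the reactant at its lowest located minimum; unless something else is named they are given in electronic energy, in the gas phase, at ωB97M-V/def2-TZVP//B3LYP-D3(BJ)/def2-SVP. The blind forecast that the 3-fluorophenyl member would have the lower barrier does not hold: the barrier in electronic energy above the reactant at its lowest located minimum at ωB97M-V/def2-TZVP//B3LYP-D3(BJ)/def2-SVP in the gas phase for the trifluoromethoxy member, 37.3 kcal/mol, is lower than that for the 3-fluorophenyl member, 39.3 kcal/mol. On the size of the gap, the blind forecast of 2.0 kcal/mol for the gap by which the 3-fluorophenyl member would lie below the other, both barriers taken in electronic energy above the reactant at its lowest located minimum at ωB97M-V/def2-TZVP//B3LYP-D3(BJ)/def2-SVP in the gas phase, came out 4.0 kcal/mol too large. In the calculation, the barrier in electronic energy above the reactant at its lowest located minimum at ωB97M-V/def2-TZVP//B3LYP-D3(BJ)/def2-SVP in the gas phase of the trifluoromethoxy member lies 2.0 kcal/mol below that of the 3-fluorophenyl member.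

Now we look at the two transition states. The group stands on C4, and C4 is bonded to C7. The bond we ask about next is C7-C8. C7-C8 at the transition state of the trifluoromethoxy member, 2.11 Å, is longer than that bond at the transition state of the 3-fluorophenyl member, 2.04 Å. By bond order is meant the Wiberg bond order in the IAO basis, at B3LYP-D3(BJ)/def2-SVP. The share of its change in bond order that C7-C8 has made at the transition state of the 3-fluorophenyl member, 54%, and that at the transition state of the trifluoromethoxy member, 57%, are about the same.

The other bond to C8 is C2-C8. C2-C8 at the transition state of the trifluoromethoxy member, 2.07 Å, is shorter than that bond at the transition state of the 3-fluorophenyl member, 2.16 Å, and the share of its change in bond order that C2-C8 has made at the transition state of the 3-fluorophenyl member, 61%, is larger than that at the transition state of the trifluoromethoxy member, 55%.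

Let us compare the two bonds within each member. Within the 3-fluorophenyl member, C7-C8 at the transition state of the 3-fluorophenyl member, 2.04 Å, is shorter than C2-C8, 2.16 Å. Within the trifluoromethoxy member, C2-C8 at the transition state of the trifluoromethoxy member, 2.07 Å, is shorter than C7-C8, 2.11 Å, and at the transition state of the trifluoromethoxy member, C7-C8 and C2-C8 are about equally far along. The transition state is central in both members.

The step ends in the cyclohexadiene and carbon monoxide. The reaction energy in electronic energy between the separate, relaxed molecules of the two sides at ωB97M-V/def2-TZVP//B3LYP-D3(BJ)/def2-SVP in the gas phase for the 3-fluorophenyl member, 10.1 kcal/mol, is higher than that for the trifluoromethoxy member, 7.1 kcal/mol. One more pair of barriers goes on the board: the barrier in electronic energy above the reactant at its lowest located minimum at B3LYP-D3(BJ)/def2-SVP in the gas phase for the trifluoromethoxy member, 34.4 kcal/mol, is lower than that for the 3-fluorophenyl member, 36.5 kcal/mol.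

Does the C2-C8 distance at the transition state go along with the barrier in this pair?

In this pair the lower barrier in electronic energy above the reactant at its lowest located minimum at ωB97M-V/def2-TZVP//B3LYP-D3(BJ)/def2-SVP in the gas phase goes with the shorter C2-C8 distance at the transition state.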